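`O=C1CC/[N+:6](=[CH:3]\C2CC2)[N-:2]1.[CH2:5]=[O:9]`

Two bonds have to be made, C3-C5 and N2-O9. In the same step C3-N6 drops to a single bond, and so does C5-O9. The reaction as drawn is `O=C1CC/[N+:6](=[CH:3]\C2CC2)[N-:2]1.[CH2:5]=[O:9]>>O=C1CC[N:6]2[C@H:3](C3CC3)[CH2:5][O:9][N:2]12`. The step drawn here, read from left to right, is a 1,3-dipolar cycloaddition of an azomethine imine to a carbonyl group. This way round is one of two ways in which these two partners could add; calculation alone does not settle which way such partners take in an experiment.

The left-hand partner is a five-membered ring that holds a carbonyl group, two methylene groups and two nitrogens. N2 is the ring nitrogen joined to the carbonyl carbon, and it carries the formal minus charge. N6 carries the formal plus charge and a double bond out of the ring to C3. C3 bears one hydrogen and a cyclopropyl group. The other partner is formaldehyde, with C5 doubly bonded to O9 and two hydrogens on C5.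

On the right of the arrow, C3 is joined to C5, C5 to O9, O9 to N2, and N2 to N6, with N6 still joined to C3, so a new ring closes. The product holds two five-membered rings that share both nitrogens.

For the numbers that come now, the level is B3LYP-D3(BJ)/def2-SVP in the gas phase, the energies are given in electronic energy and a barrier is counted from the complex of the two partners, unless something else is named. By bond order is meant the Wiberg bond order in the IAO basis.

Take the two pairs of atoms that end up bonded, C3 with C5 and N2 with O9. At 25% of the stretch of the path in which the bonds change, the electronic energy at B3LYP-D3(BJ)/def2-SVP in the gas phase is 16.9 kcal/mol above the complex of the two partners, with C3-C5 at 2.24 Å (bond order 0.20), N2-O9 at 2.41 Å (0.09).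

How high is the barrier to joining C3 to C5 and N2 to O9? The calculation gives a barrier that comes to 24.4 kcal/mol above the complex of the two partners, in electronic energy at B3LYP-D3(BJ)/def2-SVP in the gas phase. Beside it stands a barrier that comes to 26.0 kcal/mol above the complex of the two partners, in electronic energy at ωB97M-V/def2-TZVP//B3LYP-D3(BJ)/def2-SVP in the gas phase.

Where does the transition state lie? 58% of the stretch of the path in which the bonds change lies before the transition state. How far have the two new bonds got at that point? At the transition state the two forming bonds stand, on average, at 52% of their change in bond order; under 40% counts as early and over 60% as late, so it is central; the per cent of the stretch measures something else, the place on the way. Which of C3-C5 and N2-O9 has come further there? At the transition state, N2-O9 is less advanced than C3-C5.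

Do C3-C5 and N2-O9 change together or one after the other? Along the path N2-O9 lags behind C3-C5. In terms of the path, C3-C5 reaches half of its change at 46% of the stretch of the path in which the bonds change, and N2-O9 reaches half of its change at 71% of that stretch. The path runs in one stage.

Look again at C3-C5 and N2-O9. At 99% of the stretch of the path in which the bonds change, the electronic energy at B3LYP-D3(BJ)/def2-SVP in the gas phase is 22.2 kcal/mol above the complex of the two partners, with C3-C5 at 1.57 Å (bond order 0.93), N2-O9 at 1.65 Å (0.73). Next comes a reaction energy that comes to 21.3 kcal/mol between the minima at the two ends of the path, in electronic energy at B3LYP-D3(BJ)/def2-SVP in the gas phase. B3LYP-D3(BJ)/def2-SVP puts this step's reaction energy too high: on the same geometries ωB97M-V/def2-TZVP gives +14.2 kcal/mol.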